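What can be read off the drawing before any number is asked for? The reactant `C[C:1](C)(O)[C:2](=O)[O:3][CH:6]=O` is a mixed anhydride. C1 carries two methyl groups and a hydroxyl group and is bonded to the carboxyl carbon C2. C2 bears a carbonyl oxygen and is joined through O3 to the formyl carbon C6, which has one hydrogen and a carbonyl oxygen of its own. The products are `C[C:1](C)(O)[CH:6]=O` and `O=[C:2]=[O:3]`. Setting the drawings side by side gives the list of changes: C1-C6 forms, C1-C2 breaks, C6-O3 breaks. The reacting atoms C1, C2, O3 and C6 make up a ring of four atoms at the saddle point.

What would one expect from the structures alone? The forecaster reasoned that a migrating carbon bridging two centres in so small a ring should be costly. It reasoned that the methyl groups and the hydroxyl group on C1 would stabilise positive charge building there, and that the formyl carbon should accept the migrating carbon well. The forecaster thought that the stable carbon dioxide fragment would pull the barrier down, though the barrier was still expected to be high. The forecaster pictured C1 loosening from the carboxyl carbon while still weakly engaged with the formyl carbon, so the breaking bond should be well stretched and the forming one still long. It concluded that C1-C2 would be further along than C1-C6.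

The energies are electronic energies at B3LYP-D3/TZVP in the gas phase, each side as the set optimised it, each molecule on its own: the energies and the saddle point come from the RGD1 data set, which assigned the saddle point to this reaction with a trained classifier and reports no path followed from it at a DFT level. Ours are the bond orders (Wiberg, IAO basis) and the IAO charges, at B3LYP-D3(BJ)/def2-SVP on the set's geometries.

How long are the three changing bonds at the saddle point? The optimised structure has 2.25 Å for C1-C6 and 2.40 Å for C1-C2 and 1.72 Å for C6-O3 at the transition state. For the forming bond, the forecast of 2.25 Å for C1-C6 was exactly right, which counts as a hit. On the bond from C1 to the carboxyl carbon: the forecast of 2.10 Å for C1-C2 was 0.30 Å too short.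

Lengths of different bonds are hard to set against each other, so what do the bond orders say? The calculation finds C1-C6 with a bond order of 0.29 and C1-C2 with a bond order of 0.26. The forecast that C1-C2 would be further along than C1-C6 at the transition state holds: at the transition state, C1-C2 is further along than C1-C6; by the shares of their change, 72% for C1-C2 and 31% for C1-C6. What of the third bond? Here C6-O3 has made 57% of its change in bond order, and at the transition state, C6-O3 is further along than C1-C6. Which side does the saddle point look like? On that question the three forming and breaking bonds have made 53% of their change in bond order on average at the transition state, and this is a central transition state.

Only now, how high is it? The climb comes out as a barrier of 70.5 kcal/mol above the reactant. The blind forecast of 50.0 kcal/mol for the barrier was 20.5 kcal/mol too low. How do the two sides compare? Between them stands a reaction energy that comes to -15.1 kcal/mol. The way back has a reverse barrier of 85.5 kcal/mol above the separate products.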